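`C[B:5](C)[O:2][CH:8]=[CH2:1].C[CH:7]=[O:4]>>C[B:5](C)[O:4][C@H:7](C)[CH2:1][CH:8]=[O:2]`

`C[B:5](C)[O:2][CH:8]=[CH2:1].COC[CH:7]=[O:4]>>COC[C@@H:7]([CH2:1][CH:8]=[O:2])[O:4][B:5](C)C`

One class holds both reactions shown: taken from left to right as drawn, either one is an aldol addition of a boron enolate to an aldehyde over a ring of six in which boron passes from the enolate's oxygen to the aldehyde's.

Both members have the same boron enolate on the left-hand side, `C[B:5](C)[O:2][CH:8]=[CH2:1]`, in which O2 joins B5 to C8 and C8 is double-bonded to C1. Beside it stands an aldehyde with a double bond between C7 and O4: `C[CH:7]=[O:4]` in the methyl member, `COC[CH:7]=[O:4]` in the methoxymethyl member. The right-hand side is a single molecule, `C[B:5](C)[O:4][C@H:7](C)[CH2:1][CH:8]=[O:2]` in the methyl member and `COC[C@@H:7]([CH2:1][CH:8]=[O:2])[O:4][B:5](C)C` in the methoxymethyl member. In it a chain of carbon atoms runs from C7 through C1 to C8, and C8 carries O2 as an aldehyde group. The bonds C1-C7 and B5-O4 are new on the right-hand side, and O2-B5 is gone. C8-O2 rises to a double bond, while C1-C8 and O4-C7 each drop to a single bond. The one group changed is the substituent on C7: a methyl group in the methyl member, a methoxymethyl group in the methoxymethyl member. On both sides that group is bonded directly to C7, an atom whose bonds change. The ether oxygen of the methoxymethyl group lies one carbon further off from C7.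

Lower means more negative or less positive, and a lower member is named only where the two differ by more than 1.0 kcal/mol; the level B3LYP-D3(BJ)/def2-SVP and electronic energy are common to the four reaction energies; reactants and products keep their gas-phase structures, and the solvent model is applied to these in a single-point calculation; either member's reaction energy is a difference between the separate, relaxed molecules of the two sides: right-hand side less left-hand side. Taken in the gas phase, the reaction energy is -28.0 kcal/mol in the methyl member's case and -31.5 kcal/mol in the methoxymethyl member's: the methoxymethyl member is lower in reaction energy by 3.5 kcal/mol. The methyl member has a reaction energy of -27.2 kcal/mol in a conductor-like polarizable continuum model of toluene, the methoxymethyl member one of -30.3 kcal/mol: a difference of 3.1 kcal/mol, and the methoxymethyl member lies lower. On paper, the methoxymethyl member's reaction forwards and the methyl member's backwards add up to an exchange, whose energy is the methoxymethyl member's reaction energy less the methyl member's. The shifts from the gas phase to the conductor-like model of toluene are +0.8 kcal/mol (the methyl member) and +1.2 kcal/mol (the methoxymethyl member); the difference reads -3.5 kcal/mol in the gas phase and -3.1 kcal/mol in the conductor-like model of toluene and so changes by 0.4 kcal/mol. From 38 reactions of this class 43 pairs were formed and counted: by size, reaction energies shift by 0.5 kcal/mol in the median and differences change by 0.2 kcal/mol; eight in ten differences change by no more than 0.6 kcal/mol; 29 pairs can be ranked in the gas phase, and in the conductor-like model of toluene the ranking is unchanged in 27, reversed in none and lost, as too close, in 2; this pair is one of the pairs counted for the class. Looking ahead to the next pair of this class, the difference in the gas phase serves as the estimate in the conductor-like model of toluene, to within 0.6 kcal/mol eight times out of ten; the ranking is kept in 27 of 29 ranked pairs; a difference changes by 0.2 kcal/mol in the median, a reaction energy on its own shifts by 0.5 kcal/mol: at least twice as much; what is measured is the change of medium, not the error of the continuum model. This pair's own difference changes by 0.4 kcal/mol between the two settings, within the rule's 0.6 kcal/mol; and the methoxymethyl member keeps the lower reaction energy from the gas phase to the conductor-like model of toluene.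

How often such an estimate holds was counted on some computed cases of the class; for further cases it may hold less often.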